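`C/[N+:4]([CH2-:5])=[CH:8]/[C:2](C)=[O:10].CO[C:9]#[C:1]C`

What is asked is how high the barrier stands for each member of a series of ring closures, and which other computed quantity goes along with it from member to member.

One position varies, the group on C9 of the alkyne, and four groups are tried there: methoxy, ethyl, methylthio and hydroxymethyl. The four alkynes are, in that order, `CC#COC`, `CC#CCC`, `CC#CSC` and `CC#CCO`. The other reactant stays the same throughout, `[CH2-]/[N+](C)=C\C(C)=O`, and the whole step of the methoxy member is drawn as `C/[N+:4]([CH2-:5])=[CH:8]/[C:2](C)=[O:10].CO[C:9]#[C:1]C>>CO[C:9]1=[C:1](C)[CH2:5][N:4](C)[C@@H:8]1[C:2](C)=[O:10]`.

What do the four members share? The reactant with the charged nitrogen offers two carbon ends. C5 is a methylene end with a formal negative charge, bonded to the positive N4. C8 stands at the other side of N4, joined to it by a double bond, and carries the carbonyl carbon C2. The alkyne offers C9 and C1, and C1 bears a methyl group in all four members. Two bonds form, C8-C9 and C5-C1, and no bond is marked as breaking. C9-C1, a triple bond in the alkyne, is drawn as a double bond in the product. N4 ends up with three single bonds, to its methyl group, to C5 and to C8, and C8 keeps one hydrogen and the carbonyl group. Each product as drawn holds a five-membered ring with one nitrogen and one carbon-carbon double bond, and it carries no formal charges.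

Where does the difference sit? The varied group stands directly on C9, a reacting atom, the alkyne carbon that meets C8. In the product it stands on the ring double bond, on the carbon bonded to C8. C1 and C5 carry the same groups from member to member.

The atom that binds to C9 sorts the members into two pairs. In the methoxy member that atom is oxygen and in the methylthio member it is sulfur, and each of these atoms carries a methyl group. In the ethyl and the hydroxymethyl member it is a methylene carbon. These two part at the next atom along, a methyl carbon in the ethyl member and a hydroxyl oxygen in the hydroxymethyl member.

Four things are open: how high each barrier stands, whether the reaction energy goes with it, how far each new bond has come at the saddle point, and how evenly the two bonds change there.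

How high is the climb for each group on C9, and do the two pairs stay together in the order of the barriers? Unless something else is named, an energy here is an electronic energy at ωB97M-V/def2-TZVP on geometries from B3LYP-D3(BJ)/def2-SVP in the gas phase and a barrier is counted from the separated molecules. Across the four groups, in rising order of the barrier in electronic energy above the separated molecules at ωB97M-V/def2-TZVP//B3LYP-D3(BJ)/def2-SVP in the gas phase: the methylthio member, 5.5 kcal/mol; the methoxy member, 6.8 kcal/mol, and the hydroxymethyl member, 6.9 kcal/mol, about the same; the ethyl member, 9.2 kcal/mol. The series covers a range of 3.7 kcal/mol between the lowest and the highest value of the barrier in electronic energy above the separated molecules at ωB97M-V/def2-TZVP//B3LYP-D3(BJ)/def2-SVP in the gas phase in the series.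

The next quantity to take up is the reaction energy, from the two separate reactants to the product of each member. Computed for the same four groups, in rising order of the reaction energy in electronic energy between the separate, relaxed molecules of the two sides at ωB97M-V/def2-TZVP//B3LYP-D3(BJ)/def2-SVP in the gas phase: the methoxy member, -79.1 kcal/mol; the hydroxymethyl member, -74.0 kcal/mol; the methylthio member, -72.6 kcal/mol; the ethyl member, -70.3 kcal/mol. Does the lower barrier go with the lower reaction energy in these four members?

Among the four members, in three of the five pairs that differ in both, the lower barrier in electronic energy above the separated molecules at ωB97M-V/def2-TZVP//B3LYP-D3(BJ)/def2-SVP in the gas phase goes with the lower reaction energy between the separate, relaxed molecules of the two sides, in the other two with the higher: the two do not go one way together.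

Now the saddle points themselves. By bond order is meant the Wiberg bond order in the IAO basis, at B3LYP-D3(BJ)/def2-SVP. How far has each member travelled at its saddle point? The transition state is early in all four members.

The two new bonds can be taken one at a time. Which share of its change has C5-C1 made, the bond at the carbon with the methyl group? For this bond, in rising order of the share of its change in bond order that C5-C1 has made at the transition state: the methoxy member, 22%; the hydroxymethyl member, 29%, and the methylthio member, 29%, and the ethyl member, 30%, about the same.

And C8-C9, the bond at the carbon that holds the varied group? C8-C9 has made 21% of its change in bond order at the transition state of the methoxy member, and C8-C9 has made 20% of its change in bond order at the transition state of the ethyl member. For the two remaining groups, C8-C9 has made 19% of its change in bond order at the transition state of the hydroxymethyl member, and C8-C9 has made 18% of its change in bond order at the transition state of the methylthio member.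

How evenly do the two bonds change within one member? In the calculation, in rising order of the synchronicity at the transition state: the methylthio member, 0.77, and the hydroxymethyl member, 0.78, and the ethyl member, 0.79, about the same; the methoxy member, 0.98. In the structure with oxygen on C9, C5-C1 and C8-C9 are about equally far along at the transition state of the methoxy member.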